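How high is the barrier of this step, and what do its two changing bonds look like at the saddle point: `c1nc(N)c2c(n([C@@H]3O[C@@H]([C@@H](O)[C@H]3O)CN3CC4(CCC3)C[N:8](C4)CCC[CH2:9][Br:4])cn2)n1>>c12c(N)ncnc1n([C@@H]1O[C@H](CN3CC4(CCC3)C[N+:8]3(C4)[CH2:9]CCC3)[C@H]([C@H]1O)O)cn2.[Br-:4]`?

Let us begin with what the forecaster could see, and what not. It had the structures, the bonds that change, the level of theory, the medium and the question. It had no number from the calculation.

Read the drawing as it did. In the reactant N8 carries a chain of four carbons, and the terminal carbon C9 bears Br4. Across the arrow N8-C9 forms and C9-Br4 breaks. The product carries a positive charge on N8, and bromide carries a negative one. The drawing shows a displacement of bromide by an amine of the same chain, which closes a ring.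

Now follow the forecaster's reasoning. It reasoned that a neutral molecule turning into an ion pair in the gas phase should pay for charge separation, and that this cost should dominate the energetics. The forecaster judged the azetidine nitrogen a somewhat poorer nucleophile than an open-chain tertiary amine, probably wrongly, as such a tied-back nitrogen is usually at least as nucleophilic. It thought that bromide would be a good leaving group and that C9 would be unhindered. The forecaster also reasoned that the large, polarisable molecule could stabilise the developing charges. It therefore expected a barrier lower than for small gas-phase pairs of amine and alkyl halide.

The forecaster then turned to the geometry. It reasoned that the transition state should be late because much charge transfer would be needed before bromide could leave. It expected C9-Br4 to be greatly stretched. It also expected N8-C9 to be fairly short, though clearly longer than the final bond.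

Now for the calculation. The neural network potential OrbMol v2 provided both energies and geometries. Values are gas-phase electronic energy, measured from the minimum on the reactant side.

Take the overall energy of the step, which shows a -8.2 kcal/mol reaction energy, from the first minimum to the last, the products lying together as an ion pair. The climb comes out as an 18.8 kcal/mol barrier. The blind forecast of 25.0 kcal/mol for the barrier came out 6.2 kcal/mol too high. The path was followed from a single starting conformer.

Next come the two bonds. Wiberg bond orders were taken from GFN2-xTB.

On the leaving side, the optimised structures have C9-Br4 at 1.96 Å at the start of the path and C9-Br4 measuring 2.46 Å in the transition structure. The guess of 2.60 Å for C9-Br4 turned out 0.14 Å too long. The same saddle point has C9-Br4 with a bond order of 0.57.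

On the nitrogen side, the product geometry has N8-C9 of length 1.50 Å at the product end of the path. The saddle point has N8-C9 with a bond order of 0.30 in the transition state and N8-C9 measuring 2.10 Å at the transition state. The forecast of 2.05 Å for N8-C9 ended up 0.05 Å too short. By both lengths and bond orders, the transition state lies earlier than the forecaster expected. The potential aims to copy ωB97M-V/def2-TZVPD.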